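Which groups sit on the reacting atoms of `[CH2:9]=[S+:8][O-:1].c1cncc([C:2]#[CH:3])c1>>c1cncc([C:2]2=[CH:3][O:1][S:8][CH2:9]2)c1`? C9 is a methylene end with two hydrogens, double-bonded to S8. S8 carries the positive formal charge and is joined to O1, which carries the negative one. In the alkyne, C2 bears a pyridine ring, attached through the ring carbon one atom beyond the carbon next to nitrogen. C3, at the other end of the triple bond, bears one hydrogen.

As drawn, from left to right, this step is a 1,3-dipolar cycloaddition of a sulfine (a thiocarbonyl oxide) to an alkyne.

What stands on each side? The left side holds two molecules, the sulfine `[CH2:9]=[S+:8][O-:1]` and the alkyne `[CH:3]#[C:2]c1cccnc1`. The right side holds one neutral molecule, `[CH:3]1=[C:2](c2cccnc2)[CH2:9][S:8][O:1]1`, a ring of five atoms running O1, S8, C9, C2, C3 and back to O1, with the pyridine ring on C2.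

Which bonds are new? C9-C2 and O1-C3 form, each joining an end of the sulfine to an end of the alkyne.

Which bonds are gone? The drawing shows no bond lost outright. C9-S8 drops to a single bond, and C2-C3, triple in the alkyne, is a double bond in the product. Neither S8 nor O1 carries a formal charge on the right side.

Reaction energies are differences between the separate, relaxed molecules of the two sides; the two levels differ in how the energy is computed, not in the structures: the geometries are those of B3LYP-D3(BJ)/def2-SVP; the energies are electronic, in the gas phase. This step's reaction energy is -65.5 kcal/mol at B3LYP-D3(BJ)/def2-SVP and -46.4 kcal/mol at B3LYP-D3(BJ)/def2-TZVP: the reaction energy shifts by +19.1 kcal/mol. For this class (679 counted steps), the median shift is +19.0 kcal/mol, with eight of ten between +17.7 kcal/mol and +20.7 kcal/mol; this step is among those counted and lies inside that span. For a further step in this class, the class's rule gives that step's reaction energy at B3LYP-D3(BJ)/def2-TZVP as the one at B3LYP-D3(BJ)/def2-SVP plus 19.0 kcal/mol, allowing 1.7 kcal/mol, that span's farthest reach from its median; the margin is on the shift between the two levels alone, not on how accurate either level is. For this step the rule yields -65.5 kcal/mol plus 19.0 kcal/mol, that is -46.5 kcal/mol; at B3LYP-D3(BJ)/def2-TZVP the calculation gives -46.4 kcal/mol; the difference, 0.1 kcal/mol, is inside the margin.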